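Read the groups off the drawing: `CC[N+:9](=[CH2:3])[C-:1](C#N)[C:4](C(OC)OC)=[O:7]>>CC[N:9]1[CH2:3][O:7][C:4](C(OC)OC)=[C:1]1C#N`. N9 carries an ethyl group, is doubly bonded to the methylene carbon C3 and bears the formal positive charge. Its third neighbour, C1, bears the formal negative charge and holds a cyano group. C1 is also joined to the carbonyl carbon C4, whose oxygen is O7 and whose remaining substituent is a carbon with two methoxy groups.

The step drawn here, read from left to right, is a ring closure of an acyl azomethine ylide to a 4-oxazoline.

What has to change? One bond forms, C3-O7, and it closes a ring of five atoms: N9, C3, O7, C4 and C1. In the drawing, N9-C3 drops to a single bond, C4-O7 drops to a single bond, and C1-C4 rises to a double bond. Both formal charges are gone on the right-hand side. The drawing gives only the two ends of the path, and a sceptic wants the points between them. How far apart are C3 and O7 at the transition state? How much bond exists there, and what has become of its neighbours? How high is the climb?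

Take the distance. The optimised saddle point has a C3-O7 distance of 2.01 Å at the transition state, set against a C3-O7 distance of 1.45 Å at the product end of the path. A distance alone leaves the extent of bonding open, and here the charges are IAO charges and the bond orders are of Wiberg's kind, in the IAO basis, at B3LYP-D3(BJ)/def2-SVP. The structure at the saddle point has a C3-O7 bond order of 0.38 at the transition state, and C3-O7 has covered 35% of the way to its product bond order.

What of C1-C4, N9-C3 and C4-O7 at that point? The same structure has a C1-C4 bond order of 1.37, an N9-C3 bond order of 1.44 and a C4-O7 bond order of 1.44.

What charge do the two ends of the new bond carry along the way? C3 has -0.19 e on C3 at the reactant end of the path and then -0.02 e on C3 at the transition state. O7 has -0.47 e on O7 at the reactant end of the path and then -0.43 e on O7 at the transition state.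

Where between reactant and product does the saddle point lie, and does anything interrupt the path? This is an early transition state, and the path has a single stage.

Only the energies remain open. For these, unless the sentence names something else, read every energy as electronic energy at ωB97M-V/def2-TZVP on geometries from B3LYP-D3(BJ)/def2-SVP in the gas phase and every barrier as measured from the reactant at its lowest located minimum. The climb comes out as a barrier of 6.7 kcal/mol in electronic energy above the reactant at its lowest located minimum at ωB97M-V/def2-TZVP//B3LYP-D3(BJ)/def2-SVP in the gas phase. And where does the step end? The ring closure finishes with a reaction energy that comes to -9.6 kcal/mol in electronic energy between the reactant and the product, each at its lowest located minimum at ωB97M-V/def2-TZVP//B3LYP-D3(BJ)/def2-SVP in the gas phase.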